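`CNC(O)/[N:2]=[CH:9]\C`

Three atoms make up the ring at the saddle point of this step: C9, N2 and H9. The reaction as drawn is `CNC(O)/[N:2]=[CH:9]\C>>CNC(O)/[NH+:2]=[C-:9]\C`. The steps classed with this one are steps that start from one molecule, taken from two public data sets and computed anew; they share one pattern of bonds with it: a hydrogen-nitrogen bond forms and a carbon-hydrogen bond breaks. Membership goes by the changing bonds and by which of them share an atom, not by what else the molecule bears; the largest member has 9 non-hydrogen atoms.

The reactant is an imine, drawn neutral, with no formal charge on any atom. C9 is the imine carbon, and it carries a methyl group, H9 and the double bond to N2. N2 carries no hydrogen; beside the double bond it has one single bond, to a carbon outside the three reacting atoms. That carbon bears a hydroxyl group, a methylamino group and a hydrogen of its own. The nitrogen of the methylamino group holds one hydrogen and one methyl group. The drawing places the methyl group on C9 and the carbon on N2 on the same side of the double bond.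

One bond forms and one breaks, and both involve the same hydrogen. C9-H9 breaks and N2-H9 forms, with H9 passing between two atoms that are directly bonded to each other. In the product, N2-H9 is the new bond: N2 bears the former H9 and a formal positive charge, and C9, with the methyl group as its one remaining substituent, bears a formal negative charge.

Both barriers count from the minimum at the reactant end of the path, at B3LYP-D3(BJ)/def2-SVP, with geometries and harmonic frequencies of that level, as an ideal gas at 298.15 K and 1 atm; in this class one molecule passes through the saddle point. The Gibbs free energy of activation is the electronic barrier plus the changes in zero-point energy and thermal enthalpy, plus the entropy term, which is minus the temperature times the change in entropy. The electronic barrier of this step, 80.9 kcal/mol, becomes 77.0 kcal/mol in free energy: the correction amounts to -3.9 kcal/mol. Four in five of 197 counted steps of the class show a correction from -4.4 kcal/mol to -3.0 kcal/mol, median -3.7 kcal/mol; this step's correction lies inside that range. On a further step of the class take 3.7 kcal/mol off the electronic barrier and keep a margin of 0.7 kcal/mol: that held in at least four of five counted steps. Here: 80.9 kcal/mol less 3.7 kcal/mol leaves 77.2 kcal/mol, against 77.0 kcal/mol computed: 0.2 kcal/mol apart, inside the margin.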